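In the reaction `CC(C)(C)[C:5]1=[CH:1][CH2:9][S:7](=O)(=O)[CH2:4][CH:8]=[CH:10]1>>CC(C)(C)/[C:5]([CH:1]=[CH2:9])=[CH:10]/[CH:8]=[CH2:4].O=[S:7]=O`, a tert-butyl group sits on C5, and C5 is a ring carbon with no hydrogen, bonded to C1 and C10. The sulfur S7 carries two oxygens and stands between two methylene carbons, C9 and C4. The step drawn here, read from left to right, is a cheletropic loss of sulfur dioxide from a 2,7-dihydrothiepine 1,1-dioxide to a hexa-1,3,5-triene whose middle double bond is cis along the chain. The reactant is a seven-membered ring that runs C5, C1, C9, S7, C4, C8, C10 and back to C5. Its two carbon-carbon double bonds are C1-C5 and C10-C8, and C1, C8 and C10 each bear one hydrogen. C9 is attached to C1 on one side of the sulfur, and C4 is attached to C8 on the other. Two bonds break, C9-S7 and C4-S7, and these are the only links between the sulfur and the carbon chain. S7 departs with its two oxygens as sulfur dioxide, and the seven-membered ring is open. In the triene, C9-C1, C5-C10 and C8-C4 are the new double bonds, while C1-C5 and C10-C8 are now single bonds. C9 and C4 are the two methylene ends of the chain, each bearing two hydrogens and no sulfur. The two barriers are taken from the reactant at its lowest located minimum; one level serves throughout, B3LYP-D3(BJ)/def2-SVP, for geometries and harmonic frequencies too; free energies are for an ideal gas at 1 atm, 298.15 K; in this class one molecule passes through the saddle point. From electronic to Gibbs free energy a barrier adds three changes: zero-point energy, thermal enthalpy, and entropy times minus the temperature. This step's barrier: 22.1 kcal/mol in electronic energy, 18.4 kcal/mol in free energy; the correction is -3.7 kcal/mol. Taken alone the entropy term amounts to -1.6 kcal/mol; with one molecule, translation is kept and rotation nearly so, and what changes is vibration. 109 steps of the class are counted: their median correction is -4.0 kcal/mol, and four of five run from -4.7 kcal/mol to -3.1 kcal/mol; this step's correction lies inside that range. The rule to carry over: electronic barrier less 4.0 kcal/mol gives the barrier in free energy, within 0.9 kcal/mol for at least four in five counted steps. Here: 18.1 kcal/mol with the median correction, 18.4 kcal/mol by the calculation: 0.3 kcal/mol apart, inside the margin. On the same geometries the more reliable ωB97M-V/def2-TZVP gives this step an electronic barrier of 39.2 kcal/mol.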